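Which new bond to hydrogen sits closest to its final length at the transition state? The step as drawn is `C(O[C@@:10]([NH2+:9]CCC)([O-:3])C[C@@H]1Sc2sc(S(N)(=O)=O)cc2NC1=O)C(F)(F)F.c1cc[nH:5][c:7](c1)=[O:2]>>NS(c1sc2c(c1)NC([C@H](C[C@:10](OCC(F)(F)F)([NH:9]CCC)[OH:3])S2)=O)(=O)=O.c1ccc[n:5][c:7]1[OH:2]`.

In kind, the step is a proton relay by way of 2-pyridone that turns a zwitterionic tetrahedral adduct into the neutral one.

Take the substrate. C10 carries four groups: the oxygen O3, which bears the negative charge; the nitrogen N9, which bears the positive charge along with a propyl chain and H9; a trifluoroethoxy group; and a methylene group that links C10 to the ring system. The pyridone is a six-membered ring with H5 on N5 and O2 double-bonded to the neighbouring C7. In the products O3 bears the former H5, O2 bears the former H9, and each of the two nitrogens has lost a hydrogen. So O3-H5 forms and H9-O2 forms, while N9-H9 breaks and N5-H5 breaks, in the same step.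

Where does H9 stand between N9 and O2 at the saddle point, and where does H5 stand between N5 and O3? And what happens to the carbon-oxygen bonds at the two oxygens?

Begin with the bonds that break. The reactant has N9-H9 at 1.05 Å at the start of the path and N5-H5 measuring 1.04 Å at the reactant end of the path. At the transition state, N9-H9 in the transition structure, 1.33 Å, is longer than N5-H5, 1.15 Å.

Now the bonds that form: H9-O2 in the transition structure, 1.17 Å, is shorter than O3-H5, 1.36 Å. The product has O3-H5 of length 1.00 Å at the end of the path and H9-O2 measuring 1.00 Å at the product end.

How much bond is present in each case? Here GFN2-xTB gave the Wiberg bond orders. The two breaking bonds show an N9-H9 bond order of 0.37 at the saddle point and an N5-H5 bond order of 0.61. The two forming bonds show an O3-H5 bond order of 0.27 and an H9-O2 bond order of 0.49. The carbon-oxygen bonds at the two oxygens come with a C10-O3 bond order of 1.16 and an O2-C7 bond order of 1.30.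

Then the energy: what is the barrier, and where does the step finish?

Barriers count from the minimum on the reactant side, as gas-phase electronic energy, save where noted; at the start of the path the molecules form a single complex.

A neural network potential named OrbMol v2 supplied the geometries and energies.

The calculation finds a barrier that comes to 5.0 kcal/mol. For the step overall, the computed figure is a reaction energy of -2.6 kcal/mol between the minima at either end, with the products together as one complex. A single initial conformer lies behind the barrier. The potential stands in for ωB97M-V in def2-TZVPD. A fit to DFT on related steps lowered the energy of the saddle point by three tenths of a kcal/mol.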